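Two bonds have to change in `C/[C:5](=[CH:8]/[CH-:1][N+:7](c1ccco1)=[CH2:4])[CH3:9]>>C[C:5](/[CH:8]=[CH:1]\[N:7](c1ccco1)[CH3:4])=[CH2:9]`: H9-C9 breaks and H9-C4 forms. As drawn, from left to right, this step is a [1,6] shift of hydrogen from a methyl group, cis to the dipole on the far carbon of the vinyl group, to the methylene end of a vinyl azomethine ylide, giving an N-methyl-1-aminodiene. Now I walk along the chain. C9-C5 rises to a double bond. C5-C8 drops to a single bond. C8-C1 rises to a double bond. N7-C4 drops to a single bond. The formal charges on N7 and C1 are gone in the drawn product.

That settles the bonds. Now I turn to the barrier. Which kind of energy do I quote? How does the number move from one kind to the next? From where do I count? I take these in turn.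

I fix the convention now: unless something else is named, an energy here is an electronic energy at ωB97M-V/def2-TZVP on geometries from B3LYP-D3(BJ)/def2-SVP in the gas phase and a barrier is counted from the reactant at its lowest located minimum. I start from bare electronic energy. The step has a 6.3 kcal/mol barrier in electronic energy above the reactant at its lowest located minimum at ωB97M-V/def2-TZVP//B3LYP-D3(BJ)/def2-SVP in the gas phase. Next I take zero-point energy on board. The step then carries a 4.8 kcal/mol barrier in electronic energy with zero-point energy above the reactant at its lowest located minimum at ωB97M-V/def2-TZVP//B3LYP-D3(BJ)/def2-SVP in the gas phase. Enthalpy is my next stop. Here the calculation places a 4.0 kcal/mol barrier in enthalpy above the reactant at its lowest located minimum at ωB97M-V/def2-TZVP//B3LYP-D3(BJ)/def2-SVP in the gas phase. Free energy comes next, in the harmonic treatment. I note a 6.0 kcal/mol barrier in free energy (harmonic, 1 atm) above the reactant at its lowest located minimum at ωB97M-V/def2-TZVP//B3LYP-D3(BJ)/def2-SVP in the gas phase.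

The treatment of low modes after Grimme gives each vibration an entropy between that of a harmonic oscillator and that of a free rotor, closer to the rotor the softer the vibration, while zero-point energy and enthalpy stay harmonic. With that treatment in place, I write a 5.7 kcal/mol barrier in free energy (low modes after Grimme, 1 atm) above the reactant at its lowest located minimum at ωB97M-V/def2-TZVP//B3LYP-D3(BJ)/def2-SVP in the gas phase.

The standard state is my last switch. I go back to the harmonic treatment and note a 6.0 kcal/mol barrier in free energy (harmonic, 1 M) above the reactant at its lowest located minimum at ωB97M-V/def2-TZVP//B3LYP-D3(BJ)/def2-SVP in the gas phase. I repeat that with the low modes after Grimme and get a 5.7 kcal/mol barrier in free energy (low modes after Grimme, 1 M) above the reactant at its lowest located minimum at ωB97M-V/def2-TZVP//B3LYP-D3(BJ)/def2-SVP in the gas phase.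

Now the starting point. This is one molecule, so I have no partners to separate. The path itself begins at a minimum of its own. From there the step shows a 3.6 kcal/mol barrier in electronic energy above the minimum at the reactant end of the path at ωB97M-V/def2-TZVP//B3LYP-D3(BJ)/def2-SVP in the gas phase.

Where does the step lead? The calculation finds a -34.2 kcal/mol reaction energy in electronic energy between the minima at the two ends of the path at ωB97M-V/def2-TZVP//B3LYP-D3(BJ)/def2-SVP in the gas phase. I also note a -28.7 kcal/mol reaction energy in electronic energy between the minima at the two ends of the path at B3LYP-D3(BJ)/def2-SVP in the gas phase.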